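I start from the drawing: `c1ccc(O/[CH:9]=[CH:3]/[CH:7]=[CH2:1])cc1.C[C:6]#[C:4]C#N>>C[C:6]1=[C:4](C#N)[CH2:1][CH:7]=[CH:3][C@H:9]1Oc1ccccc1`. C9 carries the phenoxy oxygen and sits at one end of the diene. C1, at the other end, is a methylene end. On the alkyne, C6 bears a methyl group and C4 bears the cyano group. The drawing pairs C1 with C4 and C9 with C6. Two bonds form: C1-C4 and C9-C6. C7-C3 rises to a double bond. C1-C7 and C3-C9 each drop to a single bond. C4-C6 is drawn triple on the left and double on the right. The step drawn here, read from left to right, is a Diels-Alder reaction with an alkyne as the dienophile.

At the saddle point the reacting atoms form a ring of six atoms. That saddle point and the minima on both sides were optimised at B3LYP-D3(BJ)/def2-SVP. Every other level is a single point on those structures. I have four questions. How high is the barrier at the geometry's own level? What does each other level give? What reaction energy goes with each level? How far does each barrier stand from the first one? I take them in that order.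

The level is B3LYP-D3(BJ)/def2-SVP in the gas phase, the energies are given in electronic energy and a barrier is counted from the separated molecules, unless something else is named. On this footing the calculation gives a barrier that comes to 15.9 kcal/mol above the separated molecules, in electronic energy at B3LYP-D3(BJ)/def2-SVP in the gas phase. I commit to that as my reference. Now the other levels, one by one. I begin with the same functional name and the same basis set, which brings a barrier that comes to 27.0 kcal/mol above the separated molecules, in electronic energy at B3LYP/def2-SVP//B3LYP-D3(BJ)/def2-SVP in the gas phase. Swapping the basis set gives a barrier that comes to 15.0 kcal/mol above the separated molecules, in electronic energy at B3LYP-D3(BJ)/6-31G(d)//B3LYP-D3(BJ)/def2-SVP in the gas phase. The next functional name yields a barrier that comes to 14.6 kcal/mol above the separated molecules, in electronic energy at PBE0-D3(BJ)/def2-SVP//B3LYP-D3(BJ)/def2-SVP in the gas phase. The last name comes with two basis sets. One of them gives a barrier that comes to 20.0 kcal/mol above the separated molecules, in electronic energy at ωB97X-D/def2-SVP//B3LYP-D3(BJ)/def2-SVP in the gas phase. The other gives a barrier that comes to 22.8 kcal/mol above the separated molecules, in electronic energy at ωB97X-D/def2-TZVP//B3LYP-D3(BJ)/def2-SVP in the gas phase.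

Now the reaction energies, in the same order. The geometry's own level gives a reaction energy of -58.5 kcal/mol between the separate, relaxed molecules of the two sides, in electronic energy at B3LYP-D3(BJ)/def2-SVP in the gas phase. Next comes a reaction energy of -48.7 kcal/mol between the separate, relaxed molecules of the two sides, in electronic energy at B3LYP/def2-SVP//B3LYP-D3(BJ)/def2-SVP in the gas phase. Then I have a reaction energy of -59.5 kcal/mol between the separate, relaxed molecules of the two sides, in electronic energy at B3LYP-D3(BJ)/6-31G(d)//B3LYP-D3(BJ)/def2-SVP in the gas phase. After that stands a reaction energy of -68.1 kcal/mol between the separate, relaxed molecules of the two sides, in electronic energy at PBE0-D3(BJ)/def2-SVP//B3LYP-D3(BJ)/def2-SVP in the gas phase. The last pair is a reaction energy of -65.6 kcal/mol between the separate, relaxed molecules of the two sides, in electronic energy at ωB97X-D/def2-SVP//B3LYP-D3(BJ)/def2-SVP in the gas phase and a reaction energy of -59.3 kcal/mol between the separate, relaxed molecules of the two sides, in electronic energy at ωB97X-D/def2-TZVP//B3LYP-D3(BJ)/def2-SVP in the gas phase.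

Last question: the shifts against my reference, level by level. Going from B3LYP-D3(BJ)/def2-SVP to B3LYP/def2-SVP//B3LYP-D3(BJ)/def2-SVP, in electronic energy in the gas phase, raises the barrier, counted from the separated molecules, by 11.1 kcal/mol. I move to the next one: going from B3LYP-D3(BJ)/def2-SVP to B3LYP-D3(BJ)/6-31G(d)//B3LYP-D3(BJ)/def2-SVP, in electronic energy in the gas phase, moves the barrier, counted from the separated molecules, by 0.9 kcal/mol: the two values count as about the same. Then, going from B3LYP-D3(BJ)/def2-SVP to PBE0-D3(BJ)/def2-SVP//B3LYP-D3(BJ)/def2-SVP, in electronic energy in the gas phase, lowers the barrier, counted from the separated molecules, by 1.3 kcal/mol. I take the last two in turn. Here, going from B3LYP-D3(BJ)/def2-SVP to ωB97X-D/def2-SVP//B3LYP-D3(BJ)/def2-SVP, in electronic energy in the gas phase, raises the barrier, counted from the separated molecules, by 4.1 kcal/mol. And finally, going from B3LYP-D3(BJ)/def2-SVP to ωB97X-D/def2-TZVP//B3LYP-D3(BJ)/def2-SVP, in electronic energy in the gas phase, raises the barrier, counted from the separated molecules, by 6.9 kcal/mol.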